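We start with what sits on and around the reacting atoms as drawn, and we put both reactions on the board: the fluoro member as `Br[C:7]([CH:5]=[CH2:9])=[CH2:1].FC[CH:3]=[O:6]>>FC[C@H:3]1[CH2:9][CH:5]=[C:7](Br)[CH2:1][O:6]1` and the dimethylcarbamoyl member as `Br[C:7]([CH:5]=[CH2:9])=[CH2:1].CN(C)C(=O)C[CH:3]=[O:6]>>CN(C)C(=O)C[C@H:3]1[CH2:9][CH:5]=[C:7](Br)[CH2:1][O:6]1`. Both share the diene `[CH2:9]=[CH:5][C:7](=[CH2:1])Br`, with bromine on C7 and a methylene end at each of C1 and C9. The aldehyde carbon C3 bears a hydrogen and a methylene carbon. The one change sits on that methylene carbon, where the fluoro member has fluorine and the dimethylcarbamoyl member has the dimethylcarbamoyl group. The changed group therefore stands one atom away from C3, on no reacting atom itself. C9-C3 forms, C1-O6 forms, and a six-membered ring closes with its double bond at C5-C7.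

The forecaster reasoned that the barrier would hang mainly on the electrophilicity of C3. The forecaster thought that fluorine would pull density out of the carbonyl and make C3 a better acceptor for C9. The forecaster thought that the dimethylcarbamoyl group would pull less, since donation from its nitrogen lone pair would temper it. The forecaster expected that group to gain some dispersion contact with the diene, and it judged that the pull of fluorine would outweigh this. The forecaster concluded that the fluoro member would have the lower barrier, and it guessed a figure for the gap.

Unless something else is named, barriers are counted from the separated molecules and given in electronic energy, in the gas phase, at ωB97M-V/def2-TZVP//B3LYP-D3(BJ)/def2-SVP. The blind forecast that the fluoro member would have the lower barrier holds: the barrier in electronic energy above the separated molecules at ωB97M-V/def2-TZVP//B3LYP-D3(BJ)/def2-SVP in the gas phase for the fluoro member, 23.3 kcal/mol, is lower than that for the dimethylcarbamoyl member, 25.3 kcal/mol. As for the size, the blind forecast of 1.5 kcal/mol for the gap by which the fluoro member would lie below the other, both barriers taken in electronic energy above the separated molecules at ωB97M-V/def2-TZVP//B3LYP-D3(BJ)/def2-SVP in the gas phase, came out 0.5 kcal/mol too small, which counts as a hit. Now the change itself: the barrier in electronic energy above the separated molecules at ωB97M-V/def2-TZVP//B3LYP-D3(BJ)/def2-SVP in the gas phase of the fluoro member lies 2.0 kcal/mol below that of the dimethylcarbamoyl member.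

Let us look at each member's transition state. The changed group stands next to C3, and the bond we ask about is C9-C3; then comes C1-O6, and then the charges on the atoms of those two bonds. Bond orders are Wiberg bond orders in the IAO basis and charges are IAO charges, at B3LYP-D3(BJ)/def2-SVP. The two members are about the same in the C9-C3 distance, the C1-O6 distance, the charge on C9, the charge on C1, the charge on C3 and the charge on O6, all at the transition state. For the place of the saddle point on the path, the transition state is central in both members.

We can now go on to where the step ends, at the two rings. The reaction energy in electronic energy between the separate, relaxed molecules of the two sides at ωB97M-V/def2-TZVP//B3LYP-D3(BJ)/def2-SVP in the gas phase for the dimethylcarbamoyl member, -29.5 kcal/mol, is higher than that for the fluoro member, -30.9 kcal/mol. One more pair of barriers goes up on the board beside the first. The barrier in electronic energy above the separated molecules at B3LYP-D3(BJ)/def2-SVP in the gas phase for the fluoro member, 17.0 kcal/mol, is lower than that for the dimethylcarbamoyl member, 19.7 kcal/mol.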